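Note to self, the step to work through today: `N#CC[N:5]=[N+:1]=[N-:9].Clc1cccc(C[C:3]#[CH:2])c1>>N#CC[n:5]1[n:1][n:9][c:3](Cc2cccc(Cl)c2)[cH:2]1`.

The forecaster thought that neither molecule looked strongly activated. As drawn, from left to right, this step is a 1,3-dipolar cycloaddition of an azide to an alkyne. Partner A is `N#CC[N:5]=[N+:1]=[N-:9]`, which bears N1, N5 and N9, and partner B is `[CH:2]#[C:3]Cc1cccc(Cl)c1`, which bears C2 and C3. Reading the drawing: N5 carries the methylene group that bears the cyano group, N1 is the central azide nitrogen with the formal plus charge, and N9 is the terminal one with the formal minus charge. On the alkyne, C2 carries the hydrogen and C3 carries the methylene group that leads to the chlorinated ring. Two bonds must form, N5-C2 and N9-C3, and in the product the ring runs N5, N1, N9, C3, C2.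

The forecaster reasoned that the cyano group would pull electron density out of the azide. It reasoned that the chlorinated ring would be too remote to touch the alkyne. In the forecaster's view partner A would be somewhat more electrophilic at N9, and partner B would behave like a plain monoalkyl acetylene. The forecaster concluded that both frontier-orbital interactions would stay weak and that the barrier would get help from neither side. It expected the entropic cost of drawing the two partners into a tight arrangement to make up a share of that barrier. The forecaster reasoned that the terminal carbon C2 would be the more nucleophilic alkyne carbon and that N5-C2 should be the more advanced bond. It expected N9-C3 to trail slightly and to stay a touch longer at the saddle point. The forecaster pictured both distances as still long beside the final ring bonds. The forecaster argued that the barrier it had in mind and the late payoff of ring formation should place the transition state in a central position on the path.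

Now to the calculation, starting with the energy and leaving the geometry for later. Ground rules for the energies: unless something else is named, barriers are counted from the complex of the two partners and given in free energy (low modes after Grimme, 1 atm), in the gas phase, at ωB97M-V/def2-TZVP//B3LYP-D3(BJ)/def2-SVP. The saddle point located in the calculation has a single imaginary frequency of 391i cm-1. The path runs in one stage. What does it cost to reach that saddle point? The 18.2 kcal/mol of electronic energy to distort partner A, the 7.8 kcal/mol of electronic energy to distort partner B and the electronic interaction energy of -12.5 kcal/mol between them add up to the barrier of 13.5 kcal/mol in electronic energy above the separated molecules at B3LYP-D3(BJ)/def2-SVP in the gas phase. Comparing the two distortions directly, the electronic distortion energy of partner B at B3LYP-D3(BJ)/def2-SVP in the gas phase, 7.8 kcal/mol, is smaller than that of partner A, 18.2 kcal/mol. Switching to free energy, the step costs a barrier of 24.0 kcal/mol above the complex of the two partners, in free energy (low modes after Grimme, 1 atm) at ωB97M-V/def2-TZVP//B3LYP-D3(BJ)/def2-SVP in the gas phase. The blind forecast of 26.0 kcal/mol for the barrier in free energy (low modes after Grimme, 1 atm) above the complex of the two partners at ωB97M-V/def2-TZVP//B3LYP-D3(BJ)/def2-SVP in the gas phase came out 2.0 kcal/mol too high, which counts as a hit. Past the saddle point, the calculation has a reaction energy that comes to -64.7 kcal/mol between the minima at the two ends of the path, in free energy (low modes after Grimme, 1 atm) at ωB97M-V/def2-TZVP//B3LYP-D3(BJ)/def2-SVP in the gas phase.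

On to the geometry of the forming bonds. The optimised saddle point has an N5-C2 distance of 2.21 Å at the transition state. The forecast of 2.20 Å for N5-C2 came out 0.01 Å too short, which counts as a hit. Its counterpart at the other end of the azide shows an N9-C3 distance of 2.19 Å. The forecast of 2.30 Å for N9-C3 came out 0.11 Å too long, which counts as a hit. N5-C2 at the transition state, 2.21 Å, and N9-C3, 2.19 Å, are about the same. For scale, the ring bonds settle at an N5-C2 distance of 1.36 Å at the product end of the path and an N9-C3 distance of 1.37 Å.

How far have the bonds come in electronic terms? Bond orders are Wiberg bond orders in the IAO basis and charges are IAO charges, at B3LYP-D3(BJ)/def2-SVP. The two new links carry an N5-C2 bond order of 0.27 at the transition state and an N9-C3 bond order of 0.29. Within the old azide and alkyne frameworks, the saddle point keeps an N1-N9 bond order of 2.14 and a C2-C3 bond order of 2.54. As for charge between the partners, partner A has taken up 0.04 e of charge at the transition state, and partner B has given up 0.04 e of charge at the transition state. Atom by atom, N5 has a charge of -0.28 e on N5 at the reactant end of the path and a charge of -0.21 e on N5 at the transition state. C2 has a charge of -0.23 e on C2 at the reactant end of the path and a charge of -0.19 e on C2 at the transition state. In terms of progress, N5-C2 stands at 21% of its change in bond order, and N9-C3 stands at 22% of its change in bond order. At the transition state, N9-C3 and N5-C2 are about equally far along, with a synchronicity of 1.00 at the transition state. Looking at the vibration, N5-C2 makes up 39% of the stretching of the two forming bonds in the imaginary mode, and N9-C3 makes up 61% of the stretching of the two forming bonds in the imaginary mode. On average the two forming bonds stand at 22% of their change in bond order at the transition state. The blind forecast that the transition state would be central does not hold: the saddle point is early.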